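On seeing `c1c(cccc1COc1cnc(c[c:7]1[Cl:8])-c1nnco1)Cl.c1(cc[c:9](cc1)[O-:1])F>>c1c(Cl)cccc1COc1[c:7](cc(-c2nnco2)nc1)[O:1][c:9]1ccc(cc1)F.[Cl-:8]`, the forecaster reasoned that C7 sat para to the ring nitrogen and that negative charge in the ring could rest on that nitrogen. The change drawn is an attack of an anionic nucleophile at a halogen-bearing aromatic carbon. You can read two changes off the drawing: C7-O1 forms and C7-Cl8 breaks.

What would help this attack, and what would oppose it? The forecaster expected the oxadiazole ring to add further stabilization, and it thought that ring would accept charge less directly than the nitrogen. The forecaster thought the benzyloxy group next to C7 would push electrons into the ring. It judged the phenoxide a fairly soft nucleophile, and it assumed the fluorine would do little to change that.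

So how high should the barrier be? The forecaster reasoned that the anion and the substrate would bind strongly to each other in the gas phase. It concluded that this binding would leave a genuine barrier to climb.

And what should the transition state look like? The forecaster expected chloride to be a good leaving group and any addition intermediate to be very shallow or absent. It pictured a single concerted transition state with both bonds clearly changed. It expected C7-O1 to be substantially formed, but longer than in the product. It argued that the ring could accept charge, so C7 should gain tetrahedral character before chloride left. It therefore expected C7-Cl8 to be clearly stretched.

Now you can open the calculation. A neural network potential named OrbMol v2 yielded both energies and geometries. One convention for what comes next: barriers count from the two partners' complex, in gas-phase electronic energy.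

How high is the climb? The calculation yields a 14.6 kcal/mol barrier. The blind guess of 14.0 kcal/mol for the barrier came out 0.6 kcal/mol too low. For the step as a whole, you have a -26.2 kcal/mol reaction energy between the two end minima, with the products together as one complex. One conformer and arrangement of the partners was followed, and a lower one may exist.

For the next numbers, charges and Wiberg bond orders stem from GFN2-xTB. Where has the charge gone? The 4-fluorophenoxide has given up electron density at the saddle point, and the substrate has taken up electron density at the transition state. What do the bonds carry in that same picture? You find a bond order of 0.45 for C7-O1 at the saddle point, a bond order of 0.91 for C7-Cl8 and a bond order of 1.22 for C9-O1.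

Now the lengths, and the new bond comes up for inspection. You find C7-O1 of length 1.37 Å at the product end. The other picture gives C7-O1 of length 1.83 Å in the transition structure. The guess of 1.88 Å for C7-O1 proved 0.05 Å too long.

What about the bond to chlorine? The geometry shows C7-Cl8 at 1.73 Å at the path's reactant end. The next picture has C7-Cl8 of length 1.78 Å at the saddle point. The forecast of 2.05 Å for C7-Cl8 lay 0.27 Å too long. The potential approximates ωB97M-V in def2-TZVPD. The energy of the saddle point was lowered by three tenths of a kcal/mol, a correction fitted to DFT on steps of this kind.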